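Look at the groups around the reacting atoms in `Cl/[CH:1]=[CH:9]/[CH:8]=[CH2:4].CN(C)C(=O)C[CH:6]=[O:5]>>CN(C)C(=O)C[C@H:6]1[C@@H:1](Cl)[CH:9]=[CH:8][CH2:4][O:5]1`. Chlorine sits on C1, one end of the diene, and C4 at the other end is a plain methylene. The aldehyde carbon C6 carries a methylene that leads to the dimethylamide group, and O5 is the aldehyde oxygen. C1-C6 forms and C4-O5 forms, so a six-membered ring closes. In the product C9-C8 rises to a double bond, while C1-C9, C8-C4 and C6-O5 each drop to a single bond.

As drawn, from left to right, this step is a hetero-Diels-Alder reaction of a diene with a heterodienophile.

The forecaster reasoned that an aldehyde would be a modest partner for a plain diene. It expected a mediocre orbital match and a barrier higher than with a good carbon partner. The forecaster expected the chlorine on C1 to do little to help. It reasoned that the amide carbonyl would draw electron density from C6 and help a little. The forecaster assumed that the diene would have to adopt its less favoured s-cis shape. For the whole step, the forecaster reasoned that the carbonyl pi bond would be relatively strong. It expected a net gain smaller than in an all-carbon case, with the step still running downhill.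

Unless the sentence names something else, read every energy as electronic energy at ωB97M-V/def2-TZVP on geometries from B3LYP-D3(BJ)/def2-SVP in the gas phase and every barrier as measured from the separated molecules. The endo transition state, with its ring of six reacting atoms, comes with a barrier of 25.4 kcal/mol at ωB97M-V/def2-TZVP//B3LYP-D3(BJ)/def2-SVP in the gas phase, in electronic energy, above the separated molecules. On the climb itself, the blind forecast of 27.0 kcal/mol for the barrier in electronic energy above the separated molecules at ωB97M-V/def2-TZVP//B3LYP-D3(BJ)/def2-SVP in the gas phase was 1.6 kcal/mol too high, which counts as a hit.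

A chemist reading this wants to see the same structures under other methods. With the saddle point and the minima on both sides kept as optimised at B3LYP-D3(BJ)/def2-SVP, the barrier in electronic energy above the separated molecules in the gas phase comes to 19.4 kcal/mol at B3LYP-D3(BJ)/def2-SVP, 19.4 kcal/mol at B3LYP-D3(BJ)/6-31G(d), 25.7 kcal/mol at M06-2X/def2-TZVP, 27.4 kcal/mol at ωB97X-D/def2-TZVP and 25.4 kcal/mol at ωB97M-V/def2-TZVP. Each shift is counted from the method that made the geometries. In electronic energy in the gas phase, the change from B3LYP-D3(BJ)/def2-SVP to B3LYP-D3(BJ)/6-31G(d)//B3LYP-D3(BJ)/def2-SVP moves the barrier, counted from the separated molecules, by 0.0 kcal/mol: the two values count as about the same. A second comparison is built alike. In electronic energy in the gas phase, the change from B3LYP-D3(BJ)/def2-SVP to M06-2X/def2-TZVP//B3LYP-D3(BJ)/def2-SVP raises the barrier, counted from the separated molecules, by 6.3 kcal/mol. A third is built alike too. In electronic energy in the gas phase, the change from B3LYP-D3(BJ)/def2-SVP to ωB97X-D/def2-TZVP//B3LYP-D3(BJ)/def2-SVP raises the barrier, counted from the separated molecules, by 8.0 kcal/mol.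

Now to where the step leads. The path ends with a -22.5 kcal/mol reaction energy at ωB97M-V/def2-TZVP//B3LYP-D3(BJ)/def2-SVP in the gas phase, in electronic energy, between the minima at the two ends of the path. The geometry's own method gives a -20.4 kcal/mol reaction energy at B3LYP-D3(BJ)/def2-SVP in the gas phase, in electronic energy, between the minima at the two ends of the path. The two sides also show a -30.5 kcal/mol reaction energy at ωB97M-V/def2-TZVP//B3LYP-D3(BJ)/def2-SVP in the gas phase, in electronic energy, between the separate, relaxed molecules of the two sides. The blind forecast of -19.0 kcal/mol for the reaction energy in electronic energy between the separate, relaxed molecules of the two sides at ωB97M-V/def2-TZVP//B3LYP-D3(BJ)/def2-SVP in the gas phase was 11.5 kcal/mol too high.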